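`C[C:3](C)=[C:4]=O.C[C:1]#[C:9]c1ccco1>>C[C:3]1(C)[C:4](=O)[C:9](c2ccco2)=[C:1]1C`

`C[C:3](C)=[C:4]=O.C[C:1]#[C:9]Br>>C[C:3]1(C)[C:4](=O)[C:9](Br)=[C:1]1C`

The two reactions drawn here belong to one class: read from left to right, each is a [2+2] cycloaddition of a ketene with an alkyne to a cyclobutenone.

One group separates the two structures: the substituent on C9 of the alkyne is a furan ring in the 2-furyl member and a bromine atom in the bromo member. The furan ring is attached through the carbon next to its oxygen. The ketene is the same molecule in both members, dimethylketene: C3 carries two methyl groups and is doubly bonded to C4, and C4 is doubly bonded to oxygen. In the alkyne, C1 carries a methyl group and is triply bonded to C9. Two bonds form in each reaction, C3-C1 and C4-C9, and as drawn neither reaction breaks a bond outright. C3-C4 drops to a single bond, and C9-C1, triple in the alkyne, is drawn as a double bond in the product. The varied group therefore stands directly on a reacting atom, C9, where the new bond to C4 forms. Each product is a cyclobutenone, a four-membered ring. Its ring carbon C4 bears the ketone oxygen, C3 bears the two methyl groups, C1 bears the remaining methyl group, and C9 keeps the varied group, now beside the ketone carbon.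

For either member a barrier is the height above the separated molecules; both kinds of energy are asked on one set of geometries, optimised at B3LYP-D3(BJ)/def2-SVP, with the harmonic frequencies from there; a gap is called only where it is larger than 1.0 kcal/mol; the level B3LYP-D3(BJ)/def2-SVP and the gas phase hold for every barrier here; 298.15 K and 1 atm, ideal gas, are the conditions of the free energies; two freely moving molecules have become one body at the saddle point, which trades translation and rotation for vibration, and the free energy counts this trade where the electronic energy does not.

The barriers in electronic energy are 19.1 kcal/mol for the 2-furyl member and 19.3 kcal/mol for the bromo member; with 0.2 kcal/mol between the two, the barriers are too close to call.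

In free energy one finds a barrier of 32.0 kcal/mol for the 2-furyl member and of 29.8 kcal/mol for the bromo member; the bromo member's is the lower by 2.2 kcal/mol.

Between electronic energy and free energy the two barriers move by +12.9 kcal/mol (the 2-furyl member) and +10.5 kcal/mol (the bromo member); the gap between the two, counted as the bromo member's barrier less the 2-furyl member's, changes from +0.2 kcal/mol to -2.2 kcal/mol, by 2.4 kcal/mol.

Over 60 counted pairs, made of 53 reactions of this class, a single barrier moves by a median of 11.6 kcal/mol, the gap of a pair by a median of 0.9 kcal/mol, signs left aside; eight of ten gaps keep within 1.9 kcal/mol; the order that is called in electronic energy, in 50 pairs, stands in free energy in 44, is turned round in none and is too close to call in 6; this pair is one of those counted.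

When a further pair of the class is taken up, the gap in free energy is estimated as the gap in electronic energy, plus or minus 1.9 kcal/mol in eight cases of ten; against a gap's 0.9 kcal/mol, a barrier's own median move is 11.6 kcal/mol: twice as much or more; what is counted is how the change of the kind of energy carries through a pair, not the error of the harmonic treatment.

Worked on this pair: a move of 2.4 kcal/mol, beyond the 1.9 kcal/mol that eight of ten keep; in electronic energy the two are too close to call; in free energy the bromo member has the lower barrier.

How often such an estimate holds was counted on some computed cases of the class; for further cases it may hold less often.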